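The step as drawn is `CCC(=O)[C:5]1=[C:4](C)[CH2:1][O:7][C:2](=O)[CH2:6]1>>CCC(=O)[C:5]([C:4](C)=[CH2:1])=[CH2:6].O=[C:2]=[O:7]`. The reactant holds a six-membered ring. Within it, C5 bears the propanoyl group and is double-bonded to C4, and C4 bears a methyl group. C1 is a methylene joined to C4 and to the ring oxygen O7. The carbonyl carbon C2 stands between O7 and a second methylene, C6, which closes the ring at C5. Two bonds break, C6-C2 and C1-O7. C6-C5 rises to a double bond, C4-C1 rises to a double bond, O7-C2 rises to a double bond, and C5-C4 drops to a single bond. As drawn, from left to right, this step is a retro-hetero-Diels-Alder loss of carbon dioxide from a 3,6-dihydro-2-pyranone to a diene.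

How high is the saddle point between these two sides? Is its height one number, whatever kind of energy is quoted? What becomes of it when the same geometries are taken to other levels? And where does the path end?

Throughout, energies are given in electronic energy at ωB97M-V/def2-TZVP//B3LYP-D3(BJ)/def2-SVP in the gas phase, unless something else is named, and a barrier is counted from the reactant at its lowest located minimum. On this footing the step has a barrier of 47.2 kcal/mol in electronic energy above the reactant at its lowest located minimum at ωB97M-V/def2-TZVP//B3LYP-D3(BJ)/def2-SVP in the gas phase.

Now the kind of energy. Once the vibrational zero point enters, the step has a barrier of 44.6 kcal/mol in electronic energy with zero-point energy above the reactant at its lowest located minimum at ωB97M-V/def2-TZVP//B3LYP-D3(BJ)/def2-SVP in the gas phase. Seen from the geometry's own level, going from electronic energy to electronic energy with zero-point energy at B3LYP-D3(BJ)/def2-SVP in the gas phase lowers the barrier, counted from the reactant at its lowest located minimum, by 2.6 kcal/mol.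

The enthalpy of activation is the difference in enthalpy between the saddle point and the reactant, with zero-point and thermal vibrational terms included. For this step the calculation arrives at a barrier of 44.8 kcal/mol in enthalpy above the reactant at its lowest located minimum at ωB97M-V/def2-TZVP//B3LYP-D3(BJ)/def2-SVP in the gas phase. The matching shift is also available: going from electronic energy to enthalpy at B3LYP-D3(BJ)/def2-SVP in the gas phase lowers the barrier, counted from the reactant at its lowest located minimum, by 2.4 kcal/mol.

Free energy is the next kind to consider, and the step shows a barrier of 44.9 kcal/mol in free energy (harmonic, 1 atm) above the reactant at its lowest located minimum at ωB97M-V/def2-TZVP//B3LYP-D3(BJ)/def2-SVP in the gas phase. Its shift has the same form: going from electronic energy to free energy (harmonic, 1 atm) at B3LYP-D3(BJ)/def2-SVP in the gas phase lowers the barrier, counted from the reactant at its lowest located minimum, by 2.3 kcal/mol. The treatment of the low modes then enters, and the saddle point stands at a barrier of 44.7 kcal/mol in free energy (low modes after Grimme, 1 atm) above the reactant at its lowest located minimum at ωB97M-V/def2-TZVP//B3LYP-D3(BJ)/def2-SVP in the gas phase. In terms of the shift, going from electronic energy to free energy (low modes after Grimme, 1 atm) at B3LYP-D3(BJ)/def2-SVP in the gas phase lowers the barrier, counted from the reactant at its lowest located minimum, by 2.5 kcal/mol.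

The standard state comes last. The harmonic treatment gives a barrier of 44.9 kcal/mol in free energy (harmonic, 1 M) above the reactant at its lowest located minimum at ωB97M-V/def2-TZVP//B3LYP-D3(BJ)/def2-SVP in the gas phase. The other treatment of the low modes gives a barrier of 44.7 kcal/mol in free energy (low modes after Grimme, 1 M) above the reactant at its lowest located minimum at ωB97M-V/def2-TZVP//B3LYP-D3(BJ)/def2-SVP in the gas phase.

The geometries now stay fixed while the method changes. Set side by side, the barrier in electronic energy above the reactant at its lowest located minimum in the gas phase, always with the saddle point and the minima on both sides as optimised at B3LYP-D3(BJ)/def2-SVP, comes to 42.6 kcal/mol at B3LYP-D3(BJ)/def2-SVP, 41.1 kcal/mol at B3LYP-D3(BJ)/6-31G(d), 48.2 kcal/mol at PBE0-D3(BJ)/def2-SVP, 45.1 kcal/mol at ωB97X-D/6-311+G(d,p) and 47.2 kcal/mol at ωB97M-V/def2-TZVP. Each shift can be stated separately, starting with the change of basis set: in electronic energy in the gas phase, the change from B3LYP-D3(BJ)/def2-SVP to B3LYP-D3(BJ)/6-31G(d)//B3LYP-D3(BJ)/def2-SVP lowers the barrier, counted from the reactant at its lowest located minimum, by 1.5 kcal/mol. For the change of functional, in electronic energy in the gas phase, the change from B3LYP-D3(BJ)/def2-SVP to PBE0-D3(BJ)/def2-SVP//B3LYP-D3(BJ)/def2-SVP raises the barrier, counted from the reactant at its lowest located minimum, by 5.5 kcal/mol. For the remaining comparison, in electronic energy in the gas phase, the change from B3LYP-D3(BJ)/def2-SVP to ωB97X-D/6-311+G(d,p)//B3LYP-D3(BJ)/def2-SVP raises the barrier, counted from the reactant at its lowest located minimum, by 2.5 kcal/mol.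

The step carries a 1.1 kcal/mol reaction energy in electronic energy between the minima at the two ends of the path at B3LYP-D3(BJ)/def2-SVP in the gas phase. It shows a 0.6 kcal/mol reaction energy in electronic energy between the minima at the two ends of the path at ωB97M-V/def2-TZVP//B3LYP-D3(BJ)/def2-SVP in the gas phase.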